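What is on hand at the reactant end, with every bond still as drawn? Two separate molecules. One is `CC(=O)[CH:8]=[N+:3]=[N-:9]`, a chain in which an acetyl group hangs on C8, C8 is doubly bonded to the positively charged N3, and N3 is doubly bonded to the terminal, negatively charged N9. The other is `NC(=O)[CH:1]=[CH2:2]`, in which C1 carries a primary amide group and is doubly bonded to the methylene end C2. The product is `CC(=O)[C@H:8]1[N:3]=[N:9][CH2:2][C@H:1]1C(N)=O`, a ring of five atoms as drawn: C8, N3, N9, C2 and C1.

What has to happen to get from one drawing to the other? C8-C1 forms and N9-C2 forms. C8-N3 drops to a single bond, and C1-C2 drops to a single bond. The formal charges on N3 and N9 are gone in the product. The reacting atoms make up a ring of five at the transition state.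

A drawing tells nothing about distances, heights or timing, and a sceptic has to ask for each of them. How long are the two new contacts at the start of the stretch in which the bonds change, and what has the energy reached there? Where on that stretch does the transition state lie? How high is it? Does everything happen in one go, or is there a pause along the way?

Two conventions must be fixed at this point. On bonding, bond orders are Wiberg bond orders in the IAO basis. On energies, what follows is electronic energy at B3LYP-D3(BJ)/def2-SVP in the gas phase wherever nothing else is named, with each barrier counted from the complex of the two partners.

Now to the carbon end C8 and the nitrogen end N9 as they face C1 and C2 near the start. In the calculation, 5% into the stretch of the path in which the bonds change, the electronic energy at B3LYP-D3(BJ)/def2-SVP in the gas phase stands at 9.6 kcal/mol above the complex of the two partners; C8-C1 is 2.73 Å long (bond order 0.05), N9-C2 is 2.53 Å long (0.07).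

The next thing to know is the location of the top. Computed along the path, the transition state lies at 48% of the stretch of the path in which the bonds change. As for the character of that point, judged by how far the bond changes have come, the transition state is early.

And its height? The path's own summit gives a barrier in electronic energy above the complex of the two partners at B3LYP-D3(BJ)/def2-SVP in the gas phase that comes to 21.2 kcal/mol. A single functional is one witness only, and a second one, heard on the same geometry, returns a barrier in electronic energy above the complex of the two partners at ωB97M-V/def2-TZVP//B3LYP-D3(BJ)/def2-SVP in the gas phase that comes to 23.5 kcal/mol.

What of the timing of each new bond? For the carbon-carbon contact, C8-C1 is half changed at 58% of the stretch of the path in which the bonds change. For the nitrogen-carbon contact, N9-C2 is half changed at 53% of that stretch. On the question of a pause, along the path the bonds change in one stage.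

What remains to be looked at is the ring close to the product end, where the two new contacts are to be read as bonds of the five-membered ring. There, 98% into the stretch of the path in which the bonds change, the electronic energy at B3LYP-D3(BJ)/def2-SVP in the gas phase stands at 9.0 kcal/mol below the complex of the two partners; C8-C1 is 1.71 Å long (bond order 0.88), N9-C2 is 1.56 Å long (0.95).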